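`C[C:7]#[N+:3][CH2-:9].FC(F)(F)[C:5]1=[CH:2]CCCC1`

I have two bonds to make, C7-C5 and C9-C2, in `C[C:7]#[N+:3][CH2-:9].FC(F)(F)[C:5]1=[CH:2]CCCC1>>C[C:7]1=[N:3][CH2:9][C@H:2]2CCCC[C@@:5]12C(F)(F)F`. C5-C2 drops to a single bond, and C7-N3 drops from a triple to a double bond. Nothing drawn breaks outright. I read the partners next. C7 carries the methyl group and joins N3. N3 has the formal positive charge and joins C9. C9 is the methylene end with the formal negative charge. C5 carries the trifluoromethyl group, and C2 carries one hydrogen. The product has a five-membered ring fused to a six-membered ring.

The step drawn here, read from left to right, is a 1,3-dipolar cycloaddition of a nitrile ylide to an alkene.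

Now my questions. How high is the climb to the saddle point? How many numbers can that one saddle point carry? Which kind of energy do I quote, and from which zero do I count?

I fix the convention: energies are given in electronic energy at ωB97M-V/def2-TZVP//B3LYP-D3(BJ)/def2-SVP in the gas phase and a barrier is counted from the separated molecules, unless something else is named. The calculation places the saddle point at a 5.9 kcal/mol barrier in electronic energy above the separated molecules at ωB97M-V/def2-TZVP//B3LYP-D3(BJ)/def2-SVP in the gas phase. I keep that as my reference and change one thing at a time.

I start with the kind of energy. Zero-point energy comes in, and I get a 7.0 kcal/mol barrier in electronic energy with zero-point energy above the separated molecules at ωB97M-V/def2-TZVP//B3LYP-D3(BJ)/def2-SVP in the gas phase.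

The enthalpy of activation is the enthalpy of the saddle point minus the enthalpy of the starting point. Enthalpy gives a 6.5 kcal/mol barrier in enthalpy above the separated molecules at ωB97M-V/def2-TZVP//B3LYP-D3(BJ)/def2-SVP in the gas phase.

Free energy is next, and I write down a 19.6 kcal/mol barrier in free energy (harmonic, 1 atm) above the separated molecules at ωB97M-V/def2-TZVP//B3LYP-D3(BJ)/def2-SVP in the gas phase. I check the size of that step against the reference: the barrier, counted from the separated molecules, rises by 13.7 kcal/mol when free energy (harmonic, 1 atm) takes the place of electronic energy at B3LYP-D3(BJ)/def2-SVP in the gas phase.

Now the low modes. Their treatment after Grimme gives a 20.2 kcal/mol barrier in free energy (low modes after Grimme, 1 atm) above the separated molecules at ωB97M-V/def2-TZVP//B3LYP-D3(BJ)/def2-SVP in the gas phase.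

Then the standard state. The harmonic count comes to a 17.7 kcal/mol barrier in free energy (harmonic, 1 M) above the separated molecules at ωB97M-V/def2-TZVP//B3LYP-D3(BJ)/def2-SVP in the gas phase. The count after Grimme comes to an 18.3 kcal/mol barrier in free energy (low modes after Grimme, 1 M) above the separated molecules at ωB97M-V/def2-TZVP//B3LYP-D3(BJ)/def2-SVP in the gas phase.

I turn to the starting point. Up to here I have counted from the separated molecules. The two partners also form a complex, a minimum at the reactant end of the path. Counted from that complex, the saddle point stands at an 11.3 kcal/mol barrier in electronic energy above the complex of the two partners at ωB97M-V/def2-TZVP//B3LYP-D3(BJ)/def2-SVP in the gas phase. The free-energy count from there comes to a 14.2 kcal/mol barrier in free energy (harmonic, 1 atm) above the complex of the two partners at ωB97M-V/def2-TZVP//B3LYP-D3(BJ)/def2-SVP in the gas phase.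

How far apart do the two zeros lie? I take that question to the smaller calculation. Counted from the complex of the two partners the barrier in electronic energy at B3LYP-D3(BJ)/def2-SVP in the gas phase is 7.4 kcal/mol higher than counted from the separated molecules. One caution: in a basis of this size each partner borrows the other's basis functions once the two are close, which lowers the complex and the transition state by a few kcal/mol against the separated molecules (basis-set superposition).

I move on to the other end of the path. The step has a -62.0 kcal/mol reaction energy in electronic energy between the minima at the two ends of the path at B3LYP-D3(BJ)/def2-SVP in the gas phase. It also has a -70.3 kcal/mol reaction energy in electronic energy between the minima at the two ends of the path at ωB97M-V/def2-TZVP//B3LYP-D3(BJ)/def2-SVP in the gas phase.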